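Groups first, in `C[C@H:5]1[S:6][CH:9]=[C:1]1OC(F)(F)F>>C/[CH:5]=[C:1](\OC(F)(F)F)[CH:9]=[S:6]`: C5 carries a methyl group and one hydrogen and is a stereocentre, C1 carries a trifluoromethoxy group through its oxygen, and C9 carries one hydrogen. As drawn, from left to right, this step is a four-electron ring opening of a 2H-thiete. The reactant is a four-membered ring running C5, S6, C9, C1 and back to C5, with sulfur as its one heteroatom and its one double bond between C9 and C1. S6-C5 breaks, which opens the ring. C1-C5 rises to a double bond, C9-C1 drops to a single bond, and S6-C9 rises to a double bond. The product is an open chain, a thioaldehyde with sulfur at one end, bonded to C9 alone, and the methyl group at the other. C5 is no longer a stereocentre: it is now an alkene carbon holding its methyl group and hydrogen, drawn with the methyl group on the same side of the new double bond as the trifluoromethoxy group on C1. The zero of every barrier is the reactant at its lowest located minimum; every barrier here is an electronic energy at B3LYP-D3(BJ)/def2-SVP; a solvent model enters by single points alone, on the geometries optimised in the gas phase. This step has a barrier of 21.0 kcal/mol in the gas phase and one of 20.5 kcal/mol in a conductor-like polarizable continuum model of toluene; that makes a shift of -0.5 kcal/mol. In the class as counted, 106 steps, the shift of the barrier has -0.6 kcal/mol as its median and -1.1 kcal/mol to -0.1 kcal/mol as the span of eight in ten; this step belongs to those counted and lies within that span. As for a further step of this class, the barrier in the gas phase less 0.6 kcal/mol serves as the estimate of the one in the conductor-like model of toluene, in most cases within 0.5 kcal/mol, the span's greatest distance from the median; the margin is on the shift alone, not on how true the continuum model is; the margin of this class is larger than half of its median shift (0.5 kcal/mol against 0.6 kcal/mol): in eight of ten counted steps the barrier shifts the same way, by -1.1 kcal/mol at one end and -0.1 kcal/mol at the other, so the class gives the direction and not the size. With this step's own numbers the rule reads 21.0 kcal/mol less 0.6 kcal/mol, or 20.4 kcal/mol, beside 20.5 kcal/mol computed in the conductor-like model of toluene; the two lie 0.1 kcal/mol apart, inside the margin; with nothing taken off the gap would be 0.5 kcal/mol.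

How often such an estimate holds was counted on some computed cases of the class; for further cases it may hold less often.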